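In the step `Fc1cccc([C:4]#[N+:1][CH-:5]/[CH:10]=[CH:8]\[CH3:2])c1>>Fc1cccc(/[CH:4]=[N:1]/[CH:5]=[CH:10]\[CH:8]=[CH2:2])c1`, which bonds change, between which named atoms, and what sits at the reacting atoms?

H2-C4 has to be made and H2-C2 has to be broken. The step drawn here, read from left to right, is a [1,6] shift of hydrogen from a methyl group, cis to the dipole on the far carbon of the vinyl group, to the nitrile carbon of a C-vinyl nitrile ylide, giving a 2-azatriene. The reactant carries a formal positive charge on N1 and a formal negative charge on C5. N1 is triply bonded to C4 and singly bonded to C5. C4 bears a fluorophenyl ring, with the fluorine meta to C4. From C5 the chain runs through C10 and C8 to C2, with a double bond between C10 and C8, and C2 is the methyl carbon that holds H2. H2 passes from C2 to C4. C2-C8 rises to a double bond, and C2 ends as a methylene carbon with two hydrogens. C10-C5 rises to a double bond, and C8-C10 drops to a single bond. In the product, C4 carries the former H2 and the fluorophenyl ring and is doubly bonded to N1, N1 is singly bonded to C5, and neither N1 nor C5 bears a formal charge.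

As its zero a barrier has the reactant at its lowest located minimum; every structure stays as optimised in the gas phase; a solvent model changes the energy alone; one level serves throughout, B3LYP-D3(BJ)/def2-SVP, and the energies are electronic. For this step a barrier of 11.8 kcal/mol in the gas phase stands beside one of 12.9 kcal/mol in a conductor-like polarizable continuum model of acetonitrile; that makes a shift of +1.1 kcal/mol. Among the steps counted for the class, 166 in all, the median of the shifts is +1.2 kcal/mol, and +0.8 kcal/mol to +1.5 kcal/mol is the span of eight in ten; this step is not one of the counted; it lies within that span. With a further step of the class in view, its barrier in the gas phase plus 1.2 kcal/mol stands for the one in the conductor-like model of acetonitrile, the margin being 0.4 kcal/mol, the farthest that the span runs from its median; the margin is as wide as the shift scatters in the class and says nothing of a model's accuracy. Taking this step as the case, 11.8 kcal/mol plus 1.2 kcal/mol is 13.0 kcal/mol; computed in the conductor-like model of acetonitrile, the barrier is 12.9 kcal/mol, so that 0.1 kcal/mol lies between the two, inside the margin; without the 1.2 kcal/mol of the rule the gap is 1.1 kcal/mol.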